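How far does the barrier of one step differ when the same saddle point is taken to other levels of theory?

A good way to see this is to take one step and begin with the structures. The reaction as drawn is `COC(=O)C[C:9]#[N+:2][S-:3].CO[C:7](C)=[CH2:4]>>COC(=O)C[C:9]1=[N:2][S:3][C@@:7](C)(OC)[CH2:4]1`. On the left, C9 carries a methylene group that leads on to the ester group, and C9 is triply bonded to N2, which bears the positive formal charge. S3 sits on N2 and bears the negative formal charge. In the other molecule, C7 carries a methyl group and a methoxy group, and C4, at the far end of the double bond, is a methylene end.

As drawn, from left to right, this step is a 1,3-dipolar cycloaddition of a nitrile sulfide to an alkene.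

Now read across the arrow. C9-C4 forms and S3-C7 forms, so two new bonds join the molecules. C4-C7 drops to a single bond, and C9-N2, drawn triple on the left, is drawn double on the right. The product as drawn holds a five-membered ring, with the side chain bearing the ester group on C9 and the methyl and methoxy groups on C7.

The saddle point and the minima on both sides were optimised at B3LYP-D3(BJ)/def2-SVP, and every other level here is a single point on those geometries. Barriers are counted from the separated molecules; unless something else is named they are given in electronic energy, in the gas phase, at B3LYP-D3(BJ)/def2-SVP.

So your question becomes concrete. What happens to this one barrier at each of the other levels? Which way does each shift go, and how large is it?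

Begin by exchanging the basis set alone: in electronic energy in the gas phase, the change from B3LYP-D3(BJ)/def2-SVP to B3LYP-D3(BJ)/6-31G(d)//B3LYP-D3(BJ)/def2-SVP moves the barrier, counted from the separated molecules, by 0.1 kcal/mol, which counts as about the same. A second exchange of the basis set alone brings us to the next case: in electronic energy in the gas phase, the change from B3LYP-D3(BJ)/def2-SVP to B3LYP-D3(BJ)/def2-TZVP//B3LYP-D3(BJ)/def2-SVP raises the barrier, counted from the separated molecules, by 3.9 kcal/mol. Next comes a level with another functional on that same basis set: in electronic energy in the gas phase, the change from B3LYP-D3(BJ)/def2-SVP to PBE0-D3(BJ)/def2-TZVP//B3LYP-D3(BJ)/def2-SVP raises the barrier, counted from the separated molecules, by 3.4 kcal/mol. A further functional on that basis set is the next one to try: in electronic energy in the gas phase, the change from B3LYP-D3(BJ)/def2-SVP to ωB97M-V/def2-TZVP//B3LYP-D3(BJ)/def2-SVP raises the barrier, counted from the separated molecules, by 6.3 kcal/mol. The final level has a functional and a basis set of its own: in electronic energy in the gas phase, the change from B3LYP-D3(BJ)/def2-SVP to ωB97X-D/6-311+G(d,p)//B3LYP-D3(BJ)/def2-SVP raises the barrier, counted from the separated molecules, by 6.2 kcal/mol.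

What are the barriers themselves? Starting from the level of the geometry and then taking the others in the same order, with the saddle point and the minima on both sides kept as optimised at B3LYP-D3(BJ)/def2-SVP, the barrier in electronic energy above the separated molecules in the gas phase comes to 2.5 kcal/mol at B3LYP-D3(BJ)/def2-SVP, 2.4 kcal/mol at B3LYP-D3(BJ)/6-31G(d), 6.4 kcal/mol at B3LYP-D3(BJ)/def2-TZVP, 5.9 kcal/mol at PBE0-D3(BJ)/def2-TZVP, 8.8 kcal/mol at ωB97M-V/def2-TZVP and 8.7 kcal/mol at ωB97X-D/6-311+G(d,p).

Now the reaction energies, in that order again. The calculation has a -45.7 kcal/mol reaction energy in electronic energy between the separate, relaxed molecules of the two sides at B3LYP-D3(BJ)/def2-SVP in the gas phase, followed by a -46.5 kcal/mol reaction energy in electronic energy between the separate, relaxed molecules of the two sides at B3LYP-D3(BJ)/6-31G(d)//B3LYP-D3(BJ)/def2-SVP in the gas phase. Then comes a -41.2 kcal/mol reaction energy in electronic energy between the separate, relaxed molecules of the two sides at B3LYP-D3(BJ)/def2-TZVP//B3LYP-D3(BJ)/def2-SVP in the gas phase, and after it a -51.1 kcal/mol reaction energy in electronic energy between the separate, relaxed molecules of the two sides at PBE0-D3(BJ)/def2-TZVP//B3LYP-D3(BJ)/def2-SVP in the gas phase. The final two entries are a -51.9 kcal/mol reaction energy in electronic energy between the separate, relaxed molecules of the two sides at ωB97M-V/def2-TZVP//B3LYP-D3(BJ)/def2-SVP in the gas phase and a -49.0 kcal/mol reaction energy in electronic energy between the separate, relaxed molecules of the two sides at ωB97X-D/6-311+G(d,p)//B3LYP-D3(BJ)/def2-SVP in the gas phase.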